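At the reactant end of the path, with every bond still as drawn on the left, the step to be followed reads `CC(C)(C)[N+:9](=[CH2:2])[O-:1].FC(F)(F)C(F)(F)[CH:3]=[CH2:7]>>CC(C)(C)[N:9]1[CH2:2][CH2:7][C@H:3](C(F)(F)C(F)(F)F)[O:1]1`.

As drawn, from left to right, this step is a 1,3-dipolar cycloaddition of a nitrone to an alkene.

In the nitrone `CC(C)(C)[N+:9](=[CH2:2])[O-:1]`, N9 carries the tert-butyl group, a double bond to the methylene carbon C2 and a single bond to O1. The formal positive charge stands on N9 and the formal negative charge on O1. The three atoms C2, N9 and O1 form a chain, with C2 and O1 at its ends. In the alkene `FC(F)(F)C(F)(F)[CH:3]=[CH2:7]`, C3 carries the pentafluoroethyl group and a double bond to the terminal methylene carbon C7.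

Reading across to the right-hand side, two bonds form, and each joins an end of the chain to a carbon of the alkene: C2-C7 and O1-C3. As drawn, C2-N9 drops to a single bond, and C7-C3 drops to a single bond. The drawn product `CC(C)(C)[N:9]1[CH2:2][CH2:7][C@H:3](C(F)(F)C(F)(F)F)[O:1]1` has a ring of five atoms, running N9, C2, C7, C3, O1, and the formal charges are gone. C3 keeps its pentafluoroethyl group and N9 its tert-butyl group. The calculation treats the endo transition state, with pentafluoroethyl as the reference group.

One convention holds for all that comes next: unless something else is named, an energy here is an electronic energy at B3LYP-D3(BJ)/def2-SVP in the gas phase and a barrier is counted from the complex of the two partners. Likewise, bond orders are Wiberg bond orders in the IAO basis. The atoms to watch along the path are the pair C2 and C7 and the pair O1 and C3.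

25% into the stretch of the path in which the bonds change, the electronic energy at B3LYP-D3(BJ)/def2-SVP in the gas phase stands at 11.2 kcal/mol above the complex of the two partners; C2-C7 is 2.50 Å long (bond order 0.14), O1-C3 is 2.41 Å long (0.12).

Where does the transition state lie? The transition state lies at 51% of the stretch of the path in which the bonds change.

How high is it? The calculation arrives at a barrier that comes to 15.7 kcal/mol above the complex of the two partners, in electronic energy at B3LYP-D3(BJ)/def2-SVP in the gas phase. Beside it stands a barrier that comes to 20.4 kcal/mol above the complex of the two partners, in electronic energy at ωB97M-V/def2-TZVP//B3LYP-D3(BJ)/def2-SVP in the gas phase. The path runs in one stage.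

How far have the bond changes come at the transition state? Judged by how far the bond changes have come at the transition state, 39% on average (under 40% early, over 60% late), the transition state is early; the per cent of the stretch says where it lies on the way, which is another measure.

The pairs C2 with C7 and O1 with C3 are the ones to read at this saddle point.

51% into the stretch of the path in which the bonds change, the electronic energy at B3LYP-D3(BJ)/def2-SVP in the gas phase stands at 15.7 kcal/mol above the complex of the two partners; C2-C7 is 2.08 Å long (bond order 0.46), O1-C3 is 2.18 Å long (0.31).

At 51% of that stretch the path is not yet at its end: the energy there lies 36.8 kcal/mol above the minimum at the product end of the path.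

For the step as a whole, the calculation has a reaction energy of -21.1 kcal/mol between the minima at the two ends of the path, in electronic energy at B3LYP-D3(BJ)/def2-SVP in the gas phase.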